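`COc1ccc([C:1](=[CH2:5])[CH2:2][O:9][C:6](SC)=[S:7])cc1>>COc1ccc([C:1]([CH2:5][S:7][C:6](SC)=[O:9])=[CH2:2])cc1`

`COC[C:1](=[CH2:5])[CH2:2][O:9][C:6](SC)=[S:7]>>COC[C:1]([CH2:5][S:7][C:6](SC)=[O:9])=[CH2:2]`

The pair shown is made of two reactions of a single class: each time, from left to right as drawn, a [3,3] rearrangement of an O-allylic thiono compound to the S-allylic thiolo compound, drawn as one step.

One group on C1 is swapped between the two structures: the 4-methoxyphenyl member carries a 4-methoxyphenyl ring there, and the methoxymethyl member carries a methoxymethyl group. On the left-hand side of each reaction stands the O-allylic thiono compound. C2 is a methylene carbon bonded to O9, O9 is bonded to C6, and C6 carries S7 through a double bond and also bears a methylsulfanyl group. C1 is doubly bonded to C5, a terminal methylene carbon. On the right-hand side stands the S-allylic thiolo compound, in which C5 is bonded to S7 and C2 is the terminal methylene carbon.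

The bond changes are the same in both members. S7-C5 is new on the right-hand side, and O9-C2 is gone. S7-C6 drops to a single bond, and C6-O9 rises to a double bond. C1-C5 drops to a single bond, and C2-C1 rises to a double bond.

C1 is therefore an atom whose bonds change, and the varied group sits directly on it on both sides. In the 4-methoxyphenyl member, a ring carbon is bonded to C1 and the methoxy group stands para to that carbon. In the methoxymethyl member, a methylene carbon is bonded to C1, and the next atom out is the ether oxygen, which bears the methyl group.

The level B3LYP-D3(BJ)/def2-SVP and the gas phase are common to the four reaction energies; reactants and products keep the structures optimised at B3LYP-D3(BJ)/def2-SVP, where their harmonic frequencies are computed as well; lower means more negative or less positive, and a lower member is named only where the two differ by more than 1.0 kcal/mol; either member's reaction energy is a difference between the reactant and the product, each at its lowest located minimum: right-hand side less left-hand side; the conditions behind a free energy are an ideal gas at 1 atm for each molecule, and 298.15 K.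

In electronic energy the reaction energy of the 4-methoxyphenyl member is -13.1 kcal/mol and that of the methoxymethyl member -12.9 kcal/mol; neither is named as the lower, since 0.2 kcal/mol is too close to call.

The reaction energies in free energy are -14.5 kcal/mol (the 4-methoxyphenyl member) and -16.0 kcal/mol (the methoxymethyl member): a difference of 1.5 kcal/mol, and the methoxymethyl member lies lower.

The methoxymethyl member's reaction energy less the 4-methoxyphenyl member's equals the energy of an exchange on paper, in which the methoxymethyl member's reaction runs forwards and the 4-methoxyphenyl member's backwards.

Between electronic energy and free energy the shifts in reaction energy are -1.4 kcal/mol for the 4-methoxyphenyl member, -3.1 kcal/mol for the methoxymethyl member; with its sign, the difference is +0.2 kcal/mol before and -1.5 kcal/mol after the change, 1.7 kcal/mol apart.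

In this class, where 143 pairs of 121 reactions are counted, a pair's difference changes by a median of 0.5 kcal/mol, against 0.8 kcal/mol for a reaction energy alone, both as sizes; in eight pairs out of ten the change is 1.2 kcal/mol or less; for the 64 pairs that can be ranked in electronic energy, the ranking in free energy is the same in 47, reversed in 1 and too close to call in 16; the pairs counted for the class include this pair.

Looking ahead to the next pair of this class, estimate the difference in free energy by the one in electronic energy; eight times out of ten the two lie within 1.2 kcal/mol; the ranking is kept in 47 of 64 ranked pairs; a difference changes by 0.5 kcal/mol in the median, a reaction energy on its own shifts by 0.8 kcal/mol: more, though not twice as much; whether the harmonic treatment is right in itself, these counts do not say.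

Held against that rule, this pair's difference changes by 1.7 kcal/mol, outside the rule's 1.2 kcal/mol; no ranking can be given in electronic energy; in free energy the methoxymethyl member is the lower.

How often such an estimate holds was counted on some computed cases of the class; for further cases it may hold less often.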